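What happens to the barrier of this addition when the 2-furyl group on the alkyne is swapped for an oxazol-2-yl group?

Let us begin with what sits on the reacting atoms. Take the 2-furyl member as drawn: `c1ccc([CH:7]=[N+:2]=[N-:3])cc1.c1coc([C:5]#[CH:1])c1>>c1ccc([C@@H:7]2[N:2]=[N:3][CH:1]=[C:5]2c2ccco2)cc1`. The diazo compound `[N-:3]=[N+:2]=[CH:7]c1ccccc1` carries a phenyl group on C7. The alkyne `[CH:1]#[C:5]c1ccco1` carries the 2-furyl group on C5, and C1 holds a hydrogen. The other member uses the alkyne `[CH:1]#[C:5]c1ncco1`, with the oxazol-2-yl group on C5. The group that varies therefore sits directly on an atom that gains a bond.

Now compare the two groups. Both rings have five atoms, and in both the carbon bound to C5 also bears the ring oxygen. The other neighbour of that carbon is a ring carbon in the 2-furyl group and a ring nitrogen in the oxazol-2-yl group. The difference is one ring atom, two bonds away from C5.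

In both members C7-C5 forms and N3-C1 forms. C7, N2, N3, C1 and C5 then make up a ring of five atoms, C7-N2 drops to a single bond, and C1-C5 drops from a triple to a double bond.

Before any numbers, consider what a forecaster made of these structures. The forecaster reasoned that the diazo compound would be the nucleophilic partner. It reasoned that the barrier should fall as the alkyne became a better acceptor. The forecaster expected the 2-furyl ring to push electron density into the alkyne and to raise its empty orbital. The forecaster thought the oxazol-2-yl ring would lower that orbital and spread negative charge from C5 onto its ring nitrogen. The forecaster concluded that the oxazol-2-yl alkyne would react with the lower barrier, and it guessed the size of the gap.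

The level is ωB97M-V/def2-TZVP//B3LYP-D3(BJ)/def2-SVP in the gas phase, the energies are given in electronic energy and a barrier is counted from the separated molecules, unless something else is named. On the order of the two members, the blind forecast that the oxazol-2-yl member would have the lower barrier holds: the barrier in electronic energy above the separated molecules at ωB97M-V/def2-TZVP//B3LYP-D3(BJ)/def2-SVP in the gas phase for the oxazol-2-yl member, 11.0 kcal/mol, is lower than that for the 2-furyl member, 13.9 kcal/mol. The blind forecast of 2.0 kcal/mol for the gap by which the oxazol-2-yl member would lie below the other, both barriers taken in electronic energy above the separated molecules at ωB97M-V/def2-TZVP//B3LYP-D3(BJ)/def2-SVP in the gas phase, came out 0.9 kcal/mol too small, which counts as a hit. Set side by side, the barrier in electronic energy above the separated molecules at ωB97M-V/def2-TZVP//B3LYP-D3(BJ)/def2-SVP in the gas phase of the 2-furyl member lies 2.9 kcal/mol above that of the oxazol-2-yl member.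

Now let us look at the transition state of each member. By bond order is meant the Wiberg bond order in the IAO basis, by charge the IAO charge, at B3LYP-D3(BJ)/def2-SVP. The group stands on C5. The bond to ask about is C7-C5, and then N3-C1, and after those the charges on the reacting atoms. The two members are about the same in the share of its change in bond order that C7-C5 has made, the share of its change in bond order that N3-C1 has made, the charge on C7, the charge on N3 and the charge on C5, all at the transition state. For the position on the path, the transition state is early in both members. At the remaining alkyne carbon the calculation has C1 with a charge of -0.22 e at the transition state of the 2-furyl member and C1 with a charge of -0.20 e at the transition state of the oxazol-2-yl member.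

The step ends at `C1=C(c2ccco2)[C@H](c2ccccc2)N=N1` for one member and `C1=C(c2ncco2)[C@@H](c2ccccc2)N=N1` for the other. Between the two sides of the step, the reaction energy in electronic energy between the separate, relaxed molecules of the two sides at ωB97M-V/def2-TZVP//B3LYP-D3(BJ)/def2-SVP in the gas phase for the oxazol-2-yl member, -57.6 kcal/mol, is lower than that for the 2-furyl member, -56.4 kcal/mol.

The geometries come with energies of their own, and there the barrier in electronic energy above the separated molecules at B3LYP-D3(BJ)/def2-SVP in the gas phase for the oxazol-2-yl member, 7.5 kcal/mol, is lower than that for the 2-furyl member, 10.3 kcal/mol.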